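Question: what happens to the atoms and bonds of the step `C[CH:4]=[N+:3]=[N-:9].COC[C:1]#[N:8]>>COC[C:1]1=[N:8][N:9]=[N:3][C@H:4]1C`, and what separates the two reaction energies told for it?

On the left, `C[CH:4]=[N+:3]=[N-:9]` carries a methyl group and a hydrogen on C4, the carbon of its diazo group, and `COC[C:1]#[N:8]` carries a methoxymethyl group on C1, the carbon of its cyano group.

The step drawn here, read from left to right, is a 1,3-dipolar cycloaddition of a diazo compound to a cyano group.

The two molecules are diazoethane, a chain of C4, N3 and N9 with a formal positive charge on N3 and a formal negative charge on N9, and methoxyacetonitrile, whose cyano group joins C1 to N8. The one molecule on the right, `COC[C:1]1=[N:8][N:9]=[N:3][C@H:4]1C`, is a five-membered ring of C1, N8, N9, N3 and C4 with no formal charges. The new bond C4-C1 joins the two carbons, and the new bond N9-N8 joins the two terminal nitrogens. No pair of bonded atoms comes apart. C4-N3 drops to a single bond, and C1-N8, a triple bond on the left, stands as a double bond in the ring. C4 is a stereocentre in the product as drawn.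

The two reaction energies told here are taken between the separate, relaxed molecules of the two sides, as the product side's energy less the reactant side's; the class is one in which two molecules become one; energies, geometries and harmonic frequencies alike come from B3LYP-D3(BJ)/def2-SVP, gas phase. The correction of this step is +4.0 kcal/mol: its reaction energy is -16.0 kcal/mol in electronic energy and -12.0 kcal/mol with zero-point energy. The correction is a change in zero-point energy, the energy that every vibration keeps even at absolute zero: where two molecules join, part of their translation and rotation turns into new vibrations, which add to the product side's zero-point energy. Over 22,029 computed steps of every class in which two molecules become one (up to 28 non-hydrogen atoms), the corrections have their median at +4.5 kcal/mol; +3.4 kcal/mol to +5.6 kcal/mol holds four in five; without a class to go by, the estimate is the electronic reaction energy plus 4.5 kcal/mol, give or take 1.1 kcal/mol. That count is mostly of cycloadditions, though, and a whole class of any kind can lie outside its margin. Counting this class alone, 63 steps give a median correction of +4.0 kcal/mol, four in five between +3.2 kcal/mol and +4.6 kcal/mol; this step lies inside that range. The finer rule puts the reaction energy with zero-point energy of a further step of the class at its electronic reaction energy plus 4.0 kcal/mol, margin 0.8 kcal/mol (how far that range reaches from its median); neither margin says how accurate a reaction energy is at this level: each measures the spread of the correction. The coarser rule, worked on this step, gives -11.5 kcal/mol where the calculation has -12.0 kcal/mol: 0.5 kcal/mol apart, inside the coarser rule's margin of 1.1 kcal/mol. With the class's median, -16.0 kcal/mol plus 4.0 kcal/mol, the estimate for this step, -12.0 kcal/mol, meets the computed value to the tenth; here the class's rule comes nearer.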